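In `C[C:5](=[O:3])[O:9][CH2:1][CH2:8][Se@](C)=O` a two-carbon chain joins an acetate ester to a methyl selenoxide. C8 carries the selenium atom, whose other partners are a methyl group and an oxygen atom, and it also carries H8. Its neighbour C1 is a methylene group bonded to the ester oxygen O9. O9 is attached to the carbonyl carbon C5, which bears a methyl group and the carbonyl oxygen O3. The labelled reaction is `C[Se@](=O)[CH2:8][CH2:1][O:9][C:5](C)=[O:3]>>C[C:5]([OH:3])=[O:9].C[Se@](=O)[CH:8]=[CH2:1]`. The products are acetic acid, `C[C:5](=[O:9])[OH:3]`, and the vinyl selenoxide `[CH2:1]=[CH:8][Se@](C)=O`. Reading reactant against products gives the list of changes. H8-O3 forms. H8-C8 breaks, and C1-O9 breaks. C8-C1 rises to a double bond. Within the acetate, O9-C5 rises to a double bond and C5-O3 drops to a single bond, so the two oxygen atoms exchange their roles. At the transition state the reacting atoms H8, C8, C1, O9, C5 and O3 form a ring of six atoms.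

How high does this saddle point lie, and from where is the height counted? How does the value depend on the method applied to the same geometries, and on a surrounding medium? An answer needs a stated convention: the level is ωB97M-V/def2-TZVP//B3LYP-D3(BJ)/def2-SVP in the gas phase and the energies are given in electronic energy, unless something else is named; a barrier is counted from the reactant at its lowest located minimum. On that convention the elimination has a barrier of 48.2 kcal/mol in electronic energy above the reactant at its lowest located minimum at ωB97M-V/def2-TZVP//B3LYP-D3(BJ)/def2-SVP in the gas phase.

The starting point of the count comes next. The path that leads back from the saddle point ends in a minimum of its own, and counting from there yields a barrier of 48.2 kcal/mol in electronic energy above the minimum at the reactant end of the path at ωB97M-V/def2-TZVP//B3LYP-D3(BJ)/def2-SVP in the gas phase.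

The level of theory is the second setting. Set side by side, with the saddle point and the minima on both sides kept as optimised at B3LYP-D3(BJ)/def2-SVP, the barrier in electronic energy above the reactant at its lowest located minimum in the gas phase comes to 44.3 kcal/mol at B3LYP-D3(BJ)/def2-SVP, 47.3 kcal/mol at B3LYP-D3(BJ)/6-31G(d), 52.7 kcal/mol at M06-2X/6-31G(d), 45.5 kcal/mol at PBE0-D3(BJ)/def2-SVP and 48.2 kcal/mol at ωB97M-V/def2-TZVP. Each value can also be stated as a shift against the level of the geometry. For the other basis set, in electronic energy in the gas phase, the change from B3LYP-D3(BJ)/def2-SVP to B3LYP-D3(BJ)/6-31G(d)//B3LYP-D3(BJ)/def2-SVP raises the barrier, counted from the reactant at its lowest located minimum, by 3.0 kcal/mol. With another functional, in electronic energy in the gas phase, the change from B3LYP-D3(BJ)/def2-SVP to M06-2X/6-31G(d)//B3LYP-D3(BJ)/def2-SVP raises the barrier, counted from the reactant at its lowest located minimum, by 8.4 kcal/mol. For the remaining functional, in electronic energy in the gas phase, the change from B3LYP-D3(BJ)/def2-SVP to PBE0-D3(BJ)/def2-SVP//B3LYP-D3(BJ)/def2-SVP raises the barrier, counted from the reactant at its lowest located minimum, by 1.1 kcal/mol.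

The medium is the last setting, with two continuum models for each of two solvents. For toluene, going from the gas phase to a conductor-like polarizable continuum model of toluene at B3LYP-D3(BJ)/def2-SVP, in electronic energy, raises the barrier, counted from the reactant at its lowest located minimum, by 1.2 kcal/mol. In the second description of the same solvent, going from the gas phase to the SMD (solvation model based on density) continuum model of toluene at B3LYP-D3(BJ)/def2-SVP, in electronic energy, raises the barrier, counted from the reactant at its lowest located minimum, by 1.3 kcal/mol. For acetonitrile, going from the gas phase to a conductor-like polarizable continuum model of acetonitrile at B3LYP-D3(BJ)/def2-SVP, in electronic energy, raises the barrier, counted from the reactant at its lowest located minimum, by 2.3 kcal/mol. Finally, going from the gas phase to the SMD (solvation model based on density) continuum model of acetonitrile at B3LYP-D3(BJ)/def2-SVP, in electronic energy, raises the barrier, counted from the reactant at its lowest located minimum, by 2.5 kcal/mol.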